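`N#CC[C:2](CC#N)=[S:4].Clc1ccc([C:6](=[O:5])[O:8][OH:7])cc1`

On the left, C2 carries two cyanomethyl groups and a double bond to S4. On the right, C6 is bonded to a para-chlorophenyl ring, doubly to O5 and singly to O8, and O8 is joined to O7, which carries H7. The step as drawn is `N#CC[C:2](CC#N)=[S:4].Clc1ccc([C:6](=[O:5])[O:8][OH:7])cc1>>N#CC[C:2](CC#N)=[S:4]=[O:7].Clc1ccc([C:6]([OH:5])=[O:8])cc1`. As drawn, from left to right, this step is an oxidation of a thiocarbonyl compound at sulfur to a sulfine (a thiocarbonyl oxide) by a peracid. Two bonds form, S4-O7 and H7-O5, and two break, O7-H7 and O7-O8.

The forecaster reasoned that S4 would be an excellent nucleophile toward the peroxide oxygen. It expected the cyanomethyl groups to blunt that sulfur only somewhat. The forecaster thought the chloro group would help the transfer slightly. It reasoned that the proton would move in the same motion that breaks the peroxide bond, with no charged intermediate. The forecaster therefore expected the oxygen transfer to be easy. It reasoned that a weak peroxide bond would be traded for a strong sulfur-oxygen bond. It expected a stabilised carboxylic acid to leave and a large drive toward the products.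

Now for the numbers. What follows is electronic energy at ωB97M-V/def2-TZVP on geometries from B3LYP-D3(BJ)/def2-SVP in the gas phase wherever nothing else is named, with each barrier counted from the separated molecules. On this count, the calculation finds a barrier in electronic energy above the separated molecules at ωB97M-V/def2-TZVP//B3LYP-D3(BJ)/def2-SVP in the gas phase that comes to 19.9 kcal/mol. On the height of the climb, the blind forecast of 13.0 kcal/mol for the barrier in electronic energy above the separated molecules at ωB97M-V/def2-TZVP//B3LYP-D3(BJ)/def2-SVP in the gas phase was 6.9 kcal/mol too low.

Next come the other kinds of energy for the same saddle point. Zero-point energy brings a barrier in electronic energy with zero-point energy above the separated molecules at ωB97M-V/def2-TZVP//B3LYP-D3(BJ)/def2-SVP in the gas phase that comes to 19.1 kcal/mol. Enthalpy brings a barrier in enthalpy above the separated molecules at ωB97M-V/def2-TZVP//B3LYP-D3(BJ)/def2-SVP in the gas phase that comes to 19.3 kcal/mol. Free energy is the kind a chemist usually reaches for, and here the step has a barrier in free energy (harmonic, 1 atm) above the separated molecules at ωB97M-V/def2-TZVP//B3LYP-D3(BJ)/def2-SVP in the gas phase that comes to 29.9 kcal/mol.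

The treatment of low modes after Grimme gives each vibration an entropy between that of a harmonic oscillator and that of a free rotor, closer to the rotor the softer the vibration, while zero-point energy and enthalpy stay harmonic. That treatment brings a barrier in free energy (low modes after Grimme, 1 atm) above the separated molecules at ωB97M-V/def2-TZVP//B3LYP-D3(BJ)/def2-SVP in the gas phase that comes to 32.1 kcal/mol. The other standard state gives a barrier in free energy (harmonic, 1 M) above the separated molecules at ωB97M-V/def2-TZVP//B3LYP-D3(BJ)/def2-SVP in the gas phase that comes to 28.0 kcal/mol. With the low modes treated this way, that standard state gives a barrier in free energy (low modes after Grimme, 1 M) above the separated molecules at ωB97M-V/def2-TZVP//B3LYP-D3(BJ)/def2-SVP in the gas phase that comes to 30.2 kcal/mol.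

So far the count has started from the separated molecules. The two partners can also meet in a complex, and the count can start there instead. From that complex the step has a barrier in electronic energy above the complex of the two partners at ωB97M-V/def2-TZVP//B3LYP-D3(BJ)/def2-SVP in the gas phase that comes to 26.3 kcal/mol. The same starting point gives a barrier in free energy (harmonic, 1 atm) above the complex of the two partners at ωB97M-V/def2-TZVP//B3LYP-D3(BJ)/def2-SVP in the gas phase that comes to 25.5 kcal/mol. Counted from the complex of the two partners the barrier in electronic energy at B3LYP-D3(BJ)/def2-SVP in the gas phase is 10.0 kcal/mol higher than counted from the separated molecules. The depth of the complex is no sharp number here: in a double-zeta basis close partners borrow each other's basis functions, and that lowers both the complex and the transition state by a few kcal/mol against the separated molecules.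

That leaves where the step leads. The step has a reaction energy of -54.7 kcal/mol in electronic energy between the minima at the two ends of the path at ωB97M-V/def2-TZVP//B3LYP-D3(BJ)/def2-SVP in the gas phase. It also has a reaction energy of -50.8 kcal/mol in electronic energy between the separate, relaxed molecules of the two sides at ωB97M-V/def2-TZVP//B3LYP-D3(BJ)/def2-SVP in the gas phase. The blind forecast of -45.0 kcal/mol for the reaction energy in electronic energy between the separate, relaxed molecules of the two sides at ωB97M-V/def2-TZVP//B3LYP-D3(BJ)/def2-SVP in the gas phase was 5.8 kcal/mol too high.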